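The question is what barrier the step `[Cl:3][c:2]1c2c(nc(n1)Cl)ncn2Cc1ccccc1CCl.n1ccc[n-:8]1>>c12c(n(Cc3c(CCl)cccc3)cn1)[c:2](-[n:8]1nccc1)nc(n2)Cl.[Cl-:3]` has and what lengths C2-N8 and C2-Cl3 have at its transition state.

The forecaster judged C2 to be strongly activated. It reasoned that the neighbouring ring nitrogen and the second chlorine on the pyrimidine ring would draw electron density away from C2. The forecaster thought that the fused imidazole ring would help to carry the incoming charge.

The change drawn is an attack by an anionic nucleophile at an aromatic carbon that bears a halogen.

The forecaster judged the pyrazolide to be a delocalized, fairly soft anion, and it concluded that the attack would have a barrier. It reasoned that reaching the reactive geometry would give up part of the ion-dipole attraction between the partners. The forecaster thought that an approach roughly perpendicular to the ring plane would disturb the pyrimidine ring. It argued that the unsolvated anion in the gas phase and the very electron-poor ring would hold the barrier down.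

The forecaster reasoned that a good leaving group and an overall release of energy would give a somewhat early transition state with substantial addition character. It pictured C2-N8 as well formed but long at that point. It expected C2-Cl3 to be stretched from its normal aryl value, with C2 pyramidalising and charge flowing toward Cl3.

OrbMol v2 (a neural network potential) supplied geometries and energies. The scale is gas-phase electronic energy, from the complex of both partners.

The calculation finds a barrier of 4.5 kcal/mol; the blind guess of 10.0 kcal/mol for the barrier lay 5.5 kcal/mol too high. For the step as a whole there is a reaction energy of -27.4 kcal/mol, between the minima at either end, the products staying together as one complex. Just one starting conformer and arrangement of the partners was followed.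

Next comes the saddle point itself. GFN2-xTB gave charges and Wiberg bond orders. The optimised structure has a C2-N8 bond order of 0.32 in the transition structure and a C2-Cl3 bond order of 0.92. Between the two partners, the pyrazolide has given up electron density at the saddle point, and the substrate has taken up electron density at the saddle point.

Now the new bond. The product has a C2-N8 separation of 1.42 Å at the path's product end. The saddle point has C2-N8 at 2.11 Å at the transition state; the forecast of 1.87 Å for C2-N8 proved 0.24 Å too short.

The remaining bond is the one to chlorine. The reactant has C2-Cl3 measuring 1.73 Å at the reactant end. At the transition state the computed structure has C2-Cl3 measuring 1.76 Å at the saddle point; the forecast of 2.05 Å for C2-Cl3 came out 0.29 Å too long. The potential was trained to match ωB97M-V/def2-TZVPD. The energy of the saddle point was lowered by three tenths of a kcal/mol, a correction fitted to DFT on related steps.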